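The four-membered ring of `O=[C:4]1[CH:3]=[C:9](c2ccncc2)[C@@H:2]1Cl` holds the carbonyl carbon C4, the alkene carbons C3 and C9, and the saturated carbon C2. C2 carries the chlorine and one hydrogen, and it stands between C4 and C9. C9 carries a pyridine ring, joined through the ring carbon opposite the nitrogen, while C3 carries only a hydrogen. C4 has C2 on one side and C3 on the other. Opening the ring needs one bond to go: C4-C2 breaks. C4-C3 rises to a double bond and gives the ketene unit. C9-C2 rises to a double bond, and C3-C9 drops to a single bond. Written with labels, the E-alkene path is `O=[C:4]1[CH:3]=[C:9](c2ccncc2)[C@@H:2]1Cl>>O=[C:4]=[CH:3]/[C:9](c1ccncc1)=[CH:2]\Cl`. The two paths share this list of bonds and part only at the new C9-C2 double bond: one ends at `O=[C:4]=[CH:3]/[C:9](=[CH:2]\Cl)c1ccncc1`, the other at `O=[C:4]=[CH:3]/[C:9](=[CH:2]/Cl)c1ccncc1`. From one product to the other, the chlorine and the hydrogen on C2 trade places across that double bond.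

From the structures the forecaster reasoned that the two paths would differ in the sense of rotation at C2. The forecaster inferred that the chlorine would turn inward toward C3 on the E-alkene path and outward on the Z-alkene path. It reasoned that the carbonyl oxygen at C4 would place an empty in-plane orbital of the nascent ketene where an inward substituent points. It mistakenly held that a chlorine lone pair, by donating into that orbital as C4-C2 stretches, should stabilize the inward transition state, whereas the established rule for such ring openings is that lone-pair donors prefer to turn outward. On that mistaken premise, with chlorine thought to be a moderate donor, the inward preference would be real but modest. The forecaster expected that the E-alkene path would have the lower barrier, and that the gap to the Z-alkene path would be modest.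

Barriers are counted from the reactant at its lowest located minimum; unless something else is named they are given in electronic energy, in the gas phase, at ωB97M-V/def2-TZVP//B3LYP-D3(BJ)/def2-SVP. The blind forecast that the E-alkene path would have the lower barrier does not hold: the barrier in electronic energy above the reactant at its lowest located minimum at ωB97M-V/def2-TZVP//B3LYP-D3(BJ)/def2-SVP in the gas phase on the E-alkene path, 34.5 kcal/mol, is higher than that on the Z-alkene path, 26.0 kcal/mol. For the size of the separation, the blind forecast of 2.0 kcal/mol for the gap by which the E-alkene path would lie below the other, both barriers taken in electronic energy above the reactant at its lowest located minimum at ωB97M-V/def2-TZVP//B3LYP-D3(BJ)/def2-SVP in the gas phase, came out 10.5 kcal/mol too large.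

The two saddle points come next. Bond orders are Wiberg bond orders in the IAO basis, at B3LYP-D3(BJ)/def2-SVP. The E-alkene saddle point has C4-C2 at 2.15 Å at the E-alkene transition state, and C4-C2 stands at 60% of its change in bond order. The E-alkene transition state is late. The Z-alkene saddle point has C4-C2 at 2.10 Å at the Z-alkene transition state, and C4-C2 stands at 59% of its change in bond order. The Z-alkene transition state is central.

The Z-alkene path is favoured over the E-alkene path, of the paths computed: the barrier in electronic energy above the reactant at its lowest located minimum at ωB97M-V/def2-TZVP//B3LYP-D3(BJ)/def2-SVP in the gas phase of the Z-alkene path lies 8.5 kcal/mol below that of the E-alkene path. Between the two saddle points, C4-C2 at the Z-alkene transition state, 2.10 Å, is shorter than that bond at the E-alkene transition state, 2.15 Å. For the change in bonding, the share of its change in bond order that C4-C2 has made at the E-alkene transition state, 60%, and that at the Z-alkene transition state, 59%, are about the same.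

Past each saddle point lie the ring-opened products, each with its ketene unit. The reaction energy in electronic energy between the separate, relaxed molecules of the two sides at ωB97M-V/def2-TZVP//B3LYP-D3(BJ)/def2-SVP in the gas phase on the E-alkene path, -0.8 kcal/mol, is lower than that on the Z-alkene path, 1.1 kcal/mol. A second pair of barriers stands beside these: the barrier in electronic energy above the reactant at its lowest located minimum at B3LYP-D3(BJ)/def2-SVP in the gas phase on the Z-alkene path, 23.1 kcal/mol, is lower than that on the E-alkene path, 32.4 kcal/mol.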